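Student: When a paper quotes a barrier for this methyl shift, how does that number depend on the level at which it was obtained?

Start with the bonds. In `O[c:2]1[cH:9][cH:1][cH:5][n:8]1[CH3:4]` the methyl carbon C4 sits on the ring nitrogen N8. In `O[C:2]1=[N:8][C@H:5]([CH3:4])[CH:1]=[CH:9]1` it sits on the neighbouring ring carbon C5. So C4-N8 breaks and C4-C5 forms, and the methyl group moves from one ring atom to the one next to it. The rest of the five-membered ring is redrawn around this move. N8-C2 rises to a double bond. C5-C1 drops to a single bond. C1-C9 rises to a double bond. C9-C2 drops to a single bond. The hydroxyl group stays on C2 throughout, and C5, which now carries the methyl group and a hydrogen, becomes a stereocentre.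

The saddle point for this shift, and the minima on both sides of it, were optimised at B3LYP-D3(BJ)/def2-SVP in the gas phase. Every other level is a single point on those same structures. That leaves three things open. How high is the barrier at the geometry's own level? What do the other levels give for it? And what does each of them give for the reaction energy?

One convention comes before any energy: unless something else is named, an energy here is an electronic energy at B3LYP-D3(BJ)/def2-SVP in the gas phase, and a barrier is counted from the minimum at the reactant end of the path.

Now the barriers. With the saddle point and the minima on both sides kept as optimised at B3LYP-D3(BJ)/def2-SVP, the barrier in electronic energy above the minimum at the reactant end of the path in the gas phase comes to 65.2 kcal/mol at B3LYP-D3(BJ)/def2-SVP, 65.4 kcal/mol at B3LYP/def2-SVP, 62.7 kcal/mol at M06-2X/def2-TZVP and 61.8 kcal/mol at ωB97M-V/def2-TZVP.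

The reaction energies come next, in the same order of levels. The level of the geometry gives a 6.1 kcal/mol reaction energy in electronic energy between the minima at the two ends of the path at B3LYP-D3(BJ)/def2-SVP in the gas phase. Leaving out the dispersion term yields a 6.2 kcal/mol reaction energy in electronic energy between the minima at the two ends of the path at B3LYP/def2-SVP//B3LYP-D3(BJ)/def2-SVP in the gas phase. The third level finds a 4.7 kcal/mol reaction energy in electronic energy between the minima at the two ends of the path at M06-2X/def2-TZVP//B3LYP-D3(BJ)/def2-SVP in the gas phase. The fourth returns a 1.7 kcal/mol reaction energy in electronic energy between the minima at the two ends of the path at ωB97M-V/def2-TZVP//B3LYP-D3(BJ)/def2-SVP in the gas phase.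

That brings us to your question proper, the shifts of the barrier against the geometry's own level. To begin, going from B3LYP-D3(BJ)/def2-SVP to B3LYP/def2-SVP//B3LYP-D3(BJ)/def2-SVP, in electronic energy in the gas phase, moves the barrier, counted from the minimum at the reactant end of the path, by 0.3 kcal/mol, which counts as about the same. Next, going from B3LYP-D3(BJ)/def2-SVP to M06-2X/def2-TZVP//B3LYP-D3(BJ)/def2-SVP, in electronic energy in the gas phase, lowers the barrier, counted from the minimum at the reactant end of the path, by 2.5 kcal/mol. Finally, going from B3LYP-D3(BJ)/def2-SVP to ωB97M-V/def2-TZVP//B3LYP-D3(BJ)/def2-SVP, in electronic energy in the gas phase, lowers the barrier, counted from the minimum at the reactant end of the path, by 3.3 kcal/mol.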